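`COC[C:9]#[N+:6][N-:7][C:4](C(C)(C)C)=[O:1]`

One bond has to be made, C9-O1, and none is drawn as breaking, in `COC[C:9]#[N+:6][N-:7][C:4](C(C)(C)C)=[O:1]>>COC[c:9]1[n:6][n:7][c:4](C(C)(C)C)[o:1]1`. The step drawn here, read from left to right, is a ring closure of an N-acyl nitrile imine to a 1,3,4-oxadiazole. In the reactant, C9 is triply bonded to N6 and carries the methoxymethyl group; N6 bears a positive formal charge and N7 a negative one; C4 carries the tert-butyl group and is doubly bonded to O1. The chain O1, C4, N7, N6, C9 has five atoms, so joining its two ends closes a five-membered ring. The drawing also rewrites the bonds within the chain: N7-C4 rises to a double bond, C4-O1 drops to a single bond, and C9-N6, drawn triple on the left, is a ring bond on the right. The saddle point of this closure and the minima on both sides were optimised at B3LYP-D3(BJ)/def2-SVP; each further level named here is a single point on those structures. How high is the barrier to the closure, how much energy does the step release, and how far do these two numbers differ from level to level?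

What follows is electronic energy at B3LYP-D3(BJ)/def2-SVP in the gas phase, with each barrier counted from the reactant at its lowest located minimum, wherever nothing else is named. The closure faces a 7.0 kcal/mol barrier in electronic energy above the reactant at its lowest located minimum at B3LYP-D3(BJ)/def2-SVP in the gas phase. Across the whole step, the calculation gives a reaction energy of -31.2 kcal/mol in electronic energy between the reactant and the product, each at its lowest located minimum at B3LYP-D3(BJ)/def2-SVP in the gas phase.

The single points begin with the level whose name differs from the geometry's own by one term. It yields a 7.6 kcal/mol barrier in electronic energy above the reactant at its lowest located minimum at B3LYP/def2-SVP//B3LYP-D3(BJ)/def2-SVP in the gas phase. For the whole step it gives a reaction energy of -31.2 kcal/mol in electronic energy between the reactant and the product, each at its lowest located minimum at B3LYP/def2-SVP//B3LYP-D3(BJ)/def2-SVP in the gas phase. Set against B3LYP-D3(BJ)/def2-SVP, B3LYP/def2-SVP//B3LYP-D3(BJ)/def2-SVP moves the barrier, counted from the reactant at its lowest located minimum, by 0.6 kcal/mol: the two values count as about the same; both barriers are in electronic energy in the gas phase.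

Keeping the name of the geometry's functional and exchanging the basis set leads to the next single point. This single point returns a 5.1 kcal/mol barrier in electronic energy above the reactant at its lowest located minimum at B3LYP-D3(BJ)/6-31G(d)//B3LYP-D3(BJ)/def2-SVP in the gas phase. The step as a whole comes out with a reaction energy of -35.3 kcal/mol in electronic energy between the reactant and the product, each at its lowest located minimum at B3LYP-D3(BJ)/6-31G(d)//B3LYP-D3(BJ)/def2-SVP in the gas phase. Set against B3LYP-D3(BJ)/def2-SVP, B3LYP-D3(BJ)/6-31G(d)//B3LYP-D3(BJ)/def2-SVP lowers the barrier, counted from the reactant at its lowest located minimum, by 1.9 kcal/mol; both barriers are in electronic energy in the gas phase.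

The same basis set with another functional makes up the next level. Here the closure has a 7.0 kcal/mol barrier in electronic energy above the reactant at its lowest located minimum at M06-2X/6-31G(d)//B3LYP-D3(BJ)/def2-SVP in the gas phase. The step as a whole has a reaction energy of -41.3 kcal/mol in electronic energy between the reactant and the product, each at its lowest located minimum at M06-2X/6-31G(d)//B3LYP-D3(BJ)/def2-SVP in the gas phase. Set against B3LYP-D3(BJ)/def2-SVP, M06-2X/6-31G(d)//B3LYP-D3(BJ)/def2-SVP moves the barrier, counted from the reactant at its lowest located minimum, by 0.0 kcal/mol: the two values count as about the same; both barriers are in electronic energy in the gas phase.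

Two levels remain, which share one functional and differ in basis set. One of them assigns the closure a 5.6 kcal/mol barrier in electronic energy above the reactant at its lowest located minimum at ωB97X-D/6-311+G(d,p)//B3LYP-D3(BJ)/def2-SVP in the gas phase. For the whole step it gives a reaction energy of -38.5 kcal/mol in electronic energy between the reactant and the product, each at its lowest located minimum at ωB97X-D/6-311+G(d,p)//B3LYP-D3(BJ)/def2-SVP in the gas phase. Set against B3LYP-D3(BJ)/def2-SVP, ωB97X-D/6-311+G(d,p)//B3LYP-D3(BJ)/def2-SVP lowers the barrier, counted from the reactant at its lowest located minimum, by 1.4 kcal/mol; both barriers are in electronic energy in the gas phase. The other assigns the closure a 6.0 kcal/mol barrier in electronic energy above the reactant at its lowest located minimum at ωB97X-D/def2-TZVP//B3LYP-D3(BJ)/def2-SVP in the gas phase. Its figure for the whole step is a reaction energy of -38.9 kcal/mol in electronic energy between the reactant and the product, each at its lowest located minimum at ωB97X-D/def2-TZVP//B3LYP-D3(BJ)/def2-SVP in the gas phase. Set against B3LYP-D3(BJ)/def2-SVP, ωB97X-D/def2-TZVP//B3LYP-D3(BJ)/def2-SVP moves the barrier, counted from the reactant at its lowest located minimum, by 1.0 kcal/mol: the two values count as about the same; both barriers are in electronic energy in the gas phase.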